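`C[CH2:4][CH2:3][Se@:6](C)=[O:7]`

H4-O7, H4-C4 and C3-Se6 are the bonds to make and break in `C[CH2:4][CH2:3][Se@:6](C)=[O:7]>>C[CH:4]=[CH2:3].C[Se:6][OH:7]`. The step drawn here, read from left to right, is a selenoxide syn elimination. The left side is one molecule, `C[CH2:4][CH2:3][Se@:6](C)=[O:7]`, in which Se6 carries a methyl group, the oxygen O7 on a double bond, and a three-carbon chain attached through C3. C3 is a methylene carbon. C4, its neighbour in the chain, bears H4, one other hydrogen and the terminal methyl group. The right side has two molecules. H4 passes from C4 to O7, and H4-O7 forms as a new bond. H4-C4 and C3-Se6 break. C4-C3 rises to a double bond in propene, `[CH2:3]=[CH:4]C`. The other product, `C[Se:6][OH:7]`, has Se6 bonded to a methyl group and, by a single bond, to O7, and O7 carries the former H4 as a hydroxyl group. Reaction energies are differences between the separate, relaxed molecules of the two sides; electronic energies in the gas phase are used throughout; one set of geometries, optimised at B3LYP-D3(BJ)/def2-SVP, serves both levels. From B3LYP/def2-SVP to B3LYP-D3(BJ)/def2-SVP this step's reaction energy goes from -4.9 kcal/mol to 1.2 kcal/mol: a shift of +6.1 kcal/mol; the two levels give the reaction energy opposite signs. In this class, with 99 steps counted, the median shift is +8.2 kcal/mol, with eight of ten between +6.4 kcal/mol and +11.7 kcal/mol; this step, not one of those counted, lies under that span. For a further step of this class, its reaction energy at B3LYP/def2-SVP plus 8.2 kcal/mol stands for the one at B3LYP-D3(BJ)/def2-SVP, with a margin of 3.5 kcal/mol, that span's farthest reach from its median; it is the shift's spread that the margin measures: how near either level comes to the true value is another matter. On this step: -4.9 kcal/mol plus 8.2 kcal/mol gives 3.3 kcal/mol; at B3LYP-D3(BJ)/def2-SVP the calculation gives 1.2 kcal/mol, 2.1 kcal/mol away, inside the margin; a step beyond the span's end nearer the median can still lie inside the margin, which is the span's longer side.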